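In `O=[C:5]1[CH2:7][C@H:4](OC(F)(F)F)[CH2:1]1` the four-membered ring holds a carbonyl carbon, C5, with its oxygen, and straight across the ring from it C4, which bears a trifluoromethoxy group and one hydrogen. The two atoms between them, C7 and C1, are methylene carbons, each bonded to both C5 and C4. The oxygen of the trifluoromethoxy group is the atom bonded to C4, and its three fluorines stand on the carbon beyond that oxygen. Drawn as a whole, the reaction is `O=[C:5]1[CH2:7][C@H:4](OC(F)(F)F)[CH2:1]1>>O=[C:5]=[CH2:7].FC(F)(F)O[CH:4]=[CH2:1]`. The step drawn here, read from left to right, is a [2+2] cycloreversion of a cyclobutanone to a ketene and an alkene. The ring bonds C7-C4 and C1-C5 break, two bonds that share no atom, and the ring is gone. C7-C5 rises to a double bond in `[CH2:7]=[C:5]=O`, where C5 now bears two double bonds, one of them to oxygen, and C7 is a methylene end. C4-C1 rises to a double bond in `[CH2:1]=[CH:4]OC(F)(F)F`, where C4 bears the trifluoromethoxy group and one hydrogen and C1 is a methylene end. Barriers from the reactant at its lowest located minimum, in electronic energy, in the gas phase, on geometries optimised at B3LYP-D3(BJ)/def2-SVP. From M06-2X/def2-TZVP to ωB97M-V/def2-TZVP this step's barrier goes from 54.6 kcal/mol to 56.7 kcal/mol: by +2.1 kcal/mol. Over 44 steps of the class, computed alike, that change has a median of +2.2 kcal/mol; its middle eight tenths run from +1.9 kcal/mol to +3.2 kcal/mol: this step lies inside that span. With the median of the class added, the barrier at M06-2X/def2-TZVP met the one at ωB97M-V/def2-TZVP within 1.0 kcal/mol in eight of ten or more of the counted steps; the same sum and allowance serve for a next step computed alike. Taken as it is, this step's barrier at M06-2X/def2-TZVP misses the one at ωB97M-V/def2-TZVP by 2.1 kcal/mol; the sum with the median, 56.8 kcal/mol, is 0.1 kcal/mol off, within the allowance. The 44 steps counted include this step.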